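Question: follow the ring closure of `[CH2:8]=[CH:2]/[CH:7]=[CH:1]\[CH:4]=[CH:5]\c1cccc(C(F)(F)F)c1` to `FC(F)(F)c1cccc([C@H]2C=CC=CC2)c1` along its computed path and say where the transition state lies and how high the barrier is.

One bond has to be made: C8-C5 forms, and nothing as drawn breaks. C8 is the terminal methylene carbon of the chain, and C5 is the carbon that carries the aryl ring with the trifluoromethyl group. With labels, the reaction is `FC(F)(F)c1cccc(/[CH:5]=[CH:4]/[CH:1]=[CH:7]\[CH:2]=[CH2:8])c1>>FC(F)(F)c1cccc([C@@H:5]2[CH2:8][CH:2]=[CH:7][CH:1]=[CH:4]2)c1`. The chain runs from C5 through C4, C1, C7 and C2 to C8, so joining its two ends closes a six-membered ring. The three double bonds of the chain are redrawn in the same step. C8-C2 drops to a single bond, C7-C1 drops to a single bond, and C4-C5 drops to a single bond. Between them, C2-C7 rises to a double bond and C1-C4 rises to a double bond. The product is a cyclohexadiene in which C5 has become a stereocentre with four single bonds and C8 a ring methylene.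

Three things are open. Does the path pass through any intermediate? Where on the path does the transition state stand? How high is the climb?

Two conventions come before any number. On the bonding, bond orders are Wiberg bond orders in the IAO basis. On the energies, unless something else is named, an energy here is an electronic energy at B3LYP-D3(BJ)/def2-SVP in the gas phase, and a barrier is counted from the minimum at the reactant end of the path.

As to the course of the reaction, the path runs in one stage.

The quantity to watch is the distance between the two chain ends, C8 and C5, along with the bond order across that gap. On the reactant side of the summit, at 24% of the stretch of the path in which the bonds change the electronic energy at B3LYP-D3(BJ)/def2-SVP in the gas phase is 14.8 kcal/mol above the minimum at the reactant end of the path, with C8-C5 at 2.54 Å (bond order 0.15).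

Next to be located is the summit itself. In the calculation, the transition state comes at 47% of the stretch of the path in which the bonds change, and judged by how far the bond changes have come, the transition state is early. How much of the new bond exists around there? For the new bond itself, C8-C5 is half changed at 53% of the stretch of the path in which the bonds change.

The height of the summit is the next question. The path's own value is a barrier of 18.7 kcal/mol in electronic energy above the minimum at the reactant end of the path at B3LYP-D3(BJ)/def2-SVP in the gas phase. A single-point energy on the same geometries yields a barrier of 21.3 kcal/mol in electronic energy above the minimum at the reactant end of the path at ωB97M-V/def2-TZVP//B3LYP-D3(BJ)/def2-SVP in the gas phase.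

What remains is the product side of the summit, where the same two atoms are again the ones to look at. There, at 73% of the stretch of the path in which the bonds change the electronic energy at B3LYP-D3(BJ)/def2-SVP in the gas phase is 10.6 kcal/mol above the minimum at the reactant end of the path, with C8-C5 at 1.98 Å (bond order 0.76).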